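Two bonds have to be made in `CC(C)[N:9]=[N+:4]=[N-:5].C[C:2](C)=[CH:3]OC(F)(F)F>>CC(C)[N:9]1[N:4]=[N:5][C@H:3](OC(F)(F)F)[C:2]1(C)C`: N9-C2 and N5-C3. N9 carries the isopropyl group, and N4 stands between N9 and N5 at the centre of the azide chain. C2 bears two methyl groups, and C3 bears a hydrogen and the trifluoromethoxy group. N9 and N5 are the two ends of the chain, so a ring of five atoms closes: N9, N4, N5, C3 and C2. C2-C3 drops to a single bond, and so does N4-N9.

As drawn, from left to right, this step is a 1,3-dipolar cycloaddition of an azide to an alkene.

Where do the structures come from? The saddle point and the minima on both sides were optimised at B3LYP-D3(BJ)/def2-SVP in the gas phase, and each other level is a single point on those structures. Two questions stay open. What barrier does each level give for this one saddle point? And how far does each number lie from the one at the level of the optimisation?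

Unless something else is named, an energy here is an electronic energy at B3LYP-D3(BJ)/def2-SVP in the gas phase and a barrier is counted from the separated molecules. The climb to the saddle point comes out as a 16.7 kcal/mol barrier at B3LYP-D3(BJ)/def2-SVP in the gas phase, in electronic energy, above the separated molecules.

Now the single points, one level after another. The first of them yields a 24.7 kcal/mol barrier at B3LYP/6-31G(d)//B3LYP-D3(BJ)/def2-SVP in the gas phase, in electronic energy, above the separated molecules. The second returns a 15.9 kcal/mol barrier at B3LYP-D3(BJ)/6-31G(d)//B3LYP-D3(BJ)/def2-SVP in the gas phase, in electronic energy, above the separated molecules. The third brings a 22.0 kcal/mol barrier at M06-2X/6-311+G(d,p)//B3LYP-D3(BJ)/def2-SVP in the gas phase, in electronic energy, above the separated molecules. The fourth has a 26.0 kcal/mol barrier at M06-2X/def2-TZVP//B3LYP-D3(BJ)/def2-SVP in the gas phase, in electronic energy, above the separated molecules. The fifth closes the series with a 25.2 kcal/mol barrier at ωB97X-D/def2-TZVP//B3LYP-D3(BJ)/def2-SVP in the gas phase, in electronic energy, above the separated molecules.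

What of the two ends of the path, the ring product against the azide and the alkene? The optimisation level puts the balance at a reaction energy of -27.0 kcal/mol at B3LYP-D3(BJ)/def2-SVP in the gas phase, in electronic energy, between the separate, relaxed molecules of the two sides. The first single point on these minima yields a reaction energy of -18.3 kcal/mol at B3LYP/6-31G(d)//B3LYP-D3(BJ)/def2-SVP in the gas phase, in electronic energy, between the separate, relaxed molecules of the two sides. The second returns a reaction energy of -27.8 kcal/mol at B3LYP-D3(BJ)/6-31G(d)//B3LYP-D3(BJ)/def2-SVP in the gas phase, in electronic energy, between the separate, relaxed molecules of the two sides. The third brings a reaction energy of -30.2 kcal/mol at M06-2X/6-311+G(d,p)//B3LYP-D3(BJ)/def2-SVP in the gas phase, in electronic energy, between the separate, relaxed molecules of the two sides. The fourth has a reaction energy of -25.6 kcal/mol at M06-2X/def2-TZVP//B3LYP-D3(BJ)/def2-SVP in the gas phase, in electronic energy, between the separate, relaxed molecules of the two sides. The fifth ends this series with a reaction energy of -26.9 kcal/mol at ωB97X-D/def2-TZVP//B3LYP-D3(BJ)/def2-SVP in the gas phase, in electronic energy, between the separate, relaxed molecules of the two sides.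

That leaves the second question, the distance of each barrier from the one at the level of the optimisation, with the levels in the order used above. For the first single point, set against B3LYP-D3(BJ)/def2-SVP, B3LYP/6-31G(d)//B3LYP-D3(BJ)/def2-SVP raises the barrier, counted from the separated molecules, by 8.0 kcal/mol; both barriers are in electronic energy in the gas phase. For the second, set against B3LYP-D3(BJ)/def2-SVP, B3LYP-D3(BJ)/6-31G(d)//B3LYP-D3(BJ)/def2-SVP moves the barrier, counted from the separated molecules, by 0.8 kcal/mol: the two values count as about the same; both barriers are in electronic energy in the gas phase. For the third, set against B3LYP-D3(BJ)/def2-SVP, M06-2X/6-311+G(d,p)//B3LYP-D3(BJ)/def2-SVP raises the barrier, counted from the separated molecules, by 5.3 kcal/mol; both barriers are in electronic energy in the gas phase. For the fourth, set against B3LYP-D3(BJ)/def2-SVP, M06-2X/def2-TZVP//B3LYP-D3(BJ)/def2-SVP raises the barrier, counted from the separated molecules, by 9.3 kcal/mol; both barriers are in electronic energy in the gas phase. For the fifth, set against B3LYP-D3(BJ)/def2-SVP, ωB97X-D/def2-TZVP//B3LYP-D3(BJ)/def2-SVP raises the barrier, counted from the separated molecules, by 8.5 kcal/mol; both barriers are in electronic energy in the gas phase.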